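What has to be known before anything else is what the two molecules can do to each other. The starting structures are the same on all four paths: the diene `CS(=O)(=O)/[CH:5]=[CH:2]/[CH:9]=[CH2:4]` and the aldehyde `FC[CH:8]=[O:7]`. The methylsulfonyl group stands on C5, the other end of the diene is the methylene carbon C4, and the carbonyl group of the aldehyde joins C8 to O7. The fluoromethyl group stands on C8.

Two orientations are open, and they differ in which bonds are made. The ortho orientation is drawn as `CS(=O)(=O)/[CH:5]=[CH:2]/[CH:9]=[CH2:4].FC[CH:8]=[O:7]>>CS(=O)(=O)[C@@H:5]1[CH:2]=[CH:9][CH2:4][O:7][C@H:8]1CF`: C5-C8 and C4-O7 form. The meta orientation is drawn as `CS(=O)(=O)/[CH:5]=[CH:2]/[CH:9]=[CH2:4].FC[CH:8]=[O:7]>>CS(=O)(=O)[C@@H:5]1[CH:2]=[CH:9][CH2:4][C@@H:8](CF)[O:7]1`: C4-C8 and C5-O7 form. Either way a ring of six atoms results, with O7 in it, and C2-C9 rises to a double bond, while C2-C5, C4-C9 and C8-O7 drop to single bonds. Each orientation comes in an exo and an endo form, with the same two new bonds and a different configuration drawn at C5. That makes four names to keep apart: exo ortho, exo meta, endo meta and endo ortho.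

Talk of a bond's progress needs a yardstick: by bond order is meant the Wiberg bond order in the IAO basis, at B3LYP-D3(BJ)/def2-SVP. Three things are then open. How long are the new bonds at each transition state, and how far has each come? How high is each barrier? Does any of the four paths stand clear of the others?

Start with the exo ortho path, where the reacting atoms form a ring of six atoms at the transition state, as they do on each of the four. The optimised structure has lengths of 2.18 Å for C5-C8 and 1.95 Å for C4-O7 at the transition state of the exo ortho path. How far have these two bonds come? C5-C8 stands at 39% of its change in bond order, and C4-O7 stands at 41% of its change in bond order. An energy scale is needed before any height can be told: here the level is ωB97M-V/def2-TZVP//B3LYP-D3(BJ)/def2-SVP in the gas phase, energies are told in electronic energy and a barrier is measured from the separated molecules, save where something else is named. On that scale the exo ortho path has a 21.5 kcal/mol barrier in electronic energy above the separated molecules at ωB97M-V/def2-TZVP//B3LYP-D3(BJ)/def2-SVP in the gas phase on the exo ortho path.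

Now the same questions for the exo meta path, which closes the other pair of bonds. Its saddle point has lengths of 1.98 Å for C4-C8 and 2.10 Å for C5-O7 at the transition state of the exo meta path. As for progress, C4-C8 stands at 50% of its change in bond order, and C5-O7 stands at 32% of its change in bond order. This path has a 24.5 kcal/mol barrier in electronic energy above the separated molecules at ωB97M-V/def2-TZVP//B3LYP-D3(BJ)/def2-SVP in the gas phase on the exo meta path.

The endo meta path closes the same pair. Its saddle point has lengths of 1.96 Å for C4-C8 and 2.09 Å for C5-O7 at the transition state of the endo meta path. Here C4-C8 stands at 51% of its change in bond order, and C5-O7 stands at 32% of its change in bond order. The path comes to a 22.7 kcal/mol barrier in electronic energy above the separated molecules at ωB97M-V/def2-TZVP//B3LYP-D3(BJ)/def2-SVP in the gas phase on the endo meta path.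

That leaves the endo ortho path. The optimised structure has lengths of 2.09 Å for C5-C8 and 1.97 Å for C4-O7 at the transition state of the endo ortho path. In bond order, C5-C8 stands at 45% of its change in bond order, and C4-O7 stands at 39% of its change in bond order. The path shows a 22.3 kcal/mol barrier in electronic energy above the separated molecules at ωB97M-V/def2-TZVP//B3LYP-D3(BJ)/def2-SVP in the gas phase on the endo ortho path.

Now the four side by side. The series spans a range of 3.0 kcal/mol between the lowest and the highest value of the barrier in electronic energy above the separated molecules at ωB97M-V/def2-TZVP//B3LYP-D3(BJ)/def2-SVP in the gas phase in the series. The highest barrier in electronic energy above the separated molecules at ωB97M-V/def2-TZVP//B3LYP-D3(BJ)/def2-SVP in the gas phase in the series is 24.5 kcal/mol, on the exo meta path. What of the two meta paths? The barrier in electronic energy above the separated molecules at ωB97M-V/def2-TZVP//B3LYP-D3(BJ)/def2-SVP in the gas phase on the exo meta path, 24.5 kcal/mol, is higher than that on the endo meta path, 22.7 kcal/mol. And across the two orientations? Going from the endo meta path to the exo ortho path lowers the barrier in electronic energy above the separated molecules at ωB97M-V/def2-TZVP//B3LYP-D3(BJ)/def2-SVP in the gas phase by 1.2 kcal/mol, from 22.7 kcal/mol to 21.5 kcal/mol. The two ortho paths need a question of their own: how far apart are they? The barrier in electronic energy above the separated molecules at ωB97M-V/def2-TZVP//B3LYP-D3(BJ)/def2-SVP in the gas phase of the endo ortho path and that of the exo ortho path lie 0.8 kcal/mol apart, which counts as about the same. The exo ortho path and the endo ortho path lie too close to name a winner.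

What sets the transition states apart? Take the balance between the two new bonds. On the meta paths, C4-C8 is further along than C5-O7 at the transition state of the exo meta path, and at the transition state of the endo meta path, C4-C8 is further along than C5-O7. For the exo ortho orientation, C4-O7 and C5-C8 are about equally far along at the transition state of the exo ortho path. Where do the saddle points stand between the two ends? The transition state is central in all four paths.

And the products, once the ring is closed? Here the calculation sets them out in rising order of the reaction energy in electronic energy between the separate, relaxed molecules of the two sides at ωB97M-V/def2-TZVP//B3LYP-D3(BJ)/def2-SVP in the gas phase: the exo meta path, -32.6 kcal/mol; the endo ortho path, -31.3 kcal/mol, and the exo ortho path, -31.2 kcal/mol, about the same; the endo meta path, -30.1 kcal/mol.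

One question remains: what do the four paths show at the level used for the geometries? The exo ortho path has an 11.9 kcal/mol barrier in electronic energy above the separated molecules at B3LYP-D3(BJ)/def2-SVP in the gas phase on the exo ortho path. The exo meta path has a 17.1 kcal/mol barrier in electronic energy above the separated molecules at B3LYP-D3(BJ)/def2-SVP in the gas phase on the exo meta path. The endo meta path has a 15.3 kcal/mol barrier in electronic energy above the separated molecules at B3LYP-D3(BJ)/def2-SVP in the gas phase on the endo meta path. The endo ortho path has a 13.5 kcal/mol barrier in electronic energy above the separated molecules at B3LYP-D3(BJ)/def2-SVP in the gas phase on the endo ortho path.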